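What stays the same in both reactions is the skeleton and the set of bonds that change. Each starts from a four-membered ring holding one nitrogen and three carbons. Here are the phenyl case and the cyano case: `C[C@@:8]1(c2ccccc2)[CH2:3][CH:9]=[N:1]1>>C/[C:8](c1ccccc1)=[N:1]\[CH:9]=[CH2:3]` and `C[C@@:8]1(C#N)[CH2:3][CH:9]=[N:1]1>>C/[C:8](C#N)=[N:1]\[CH:9]=[CH2:3]`.

Let us walk round the ring. N1 is doubly bonded to C9, C9 carries one hydrogen and is joined to the methylene carbon C3, C3 is joined to C8, and C8 closes the ring back to N1. C8 carries a methyl group in both reactions.

Now read the arrow. C3-C8 breaks and the ring opens to a chain running C8, N1, C9, C3. N1-C8 rises to a double bond, C3-C9 rises to a double bond, and C9-N1 drops to a single bond.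

What we change is the remaining group on C8: a phenyl ring in one reaction, a cyano group in the other. C8 is one end of the breaking bond. The change sits directly on an atom that loses a bond.

That leaves us some questions for the board. How high is the barrier in each member? How stretched is C3-C8 at the saddle point? Where does each step end?

We take the barrier to begin with. What follows is electronic energy at ωB97M-V/def2-TZVP on geometries from B3LYP-D3(BJ)/def2-SVP in the gas phase wherever nothing else is named, with each barrier counted from the reactant at its lowest located minimum. Swapping the group on C8, we find that from the phenyl member to the cyano member the barrier in electronic energy above the reactant at its lowest located minimum at ωB97M-V/def2-TZVP//B3LYP-D3(BJ)/def2-SVP in the gas phase goes up by 4.9 kcal/mol, from 35.3 kcal/mol to 40.2 kcal/mol.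

Now the two saddle points, side by side. The bond to look at is the one with the changed group at one end, C3-C8. In the optimised structures, C3-C8 at the transition state of the phenyl member, 2.16 Å, and that bond at the transition state of the cyano member, 2.17 Å, are about the same.

Bond orders are Wiberg bond orders in the IAO basis, at B3LYP-D3(BJ)/def2-SVP. How far along the path has each member come at its saddle point? The transition state is central in both members.

Then the other end of the path. Each product is an open chain with a double bond from C8 to N1 and a double bond from C9 to C3, and the phenyl or cyano group stays on C8. Where does each step finish in energy? The reaction energy in electronic energy between the separate, relaxed molecules of the two sides at ωB97M-V/def2-TZVP//B3LYP-D3(BJ)/def2-SVP in the gas phase for the phenyl member, -5.4 kcal/mol, is lower than that for the cyano member, -2.5 kcal/mol.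

We close with the two barriers again: the barrier in electronic energy above the reactant at its lowest located minimum at B3LYP-D3(BJ)/def2-SVP in the gas phase for the phenyl member, 30.4 kcal/mol, is lower than that for the cyano member, 34.7 kcal/mol.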